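Look at the step on the board with me: `CO[C:9]1=[CH:2][CH:3]=[CH:1]CC1.COC(=O)[C:5]#[C:8]C>>COC(=O)[C:5]1=[C:8](C)[C@:9]2(OC)CC[C@H:1]1[CH:3]=[CH:2]2`. The forecaster thought at once of the methoxy group on C9. That group should push the largest coefficient of the filled diene orbital onto the far end, C1.

As drawn, from left to right, this step is a Diels-Alder reaction with an alkyne as the dienophile. Turning an acyl group about its bond to the alkyne carbon can give more than one saddle point, and only one of them is given here, so its barrier is not shown to be the lowest; in a check of twelve reactions of ester and ketone alkynes (b3lyp-d3bj with def2-svp, three starts each, one group turned) two or three were found, the next about as high as the lowest on ten. Partner A is `CO[C:9]1=[CH:2][CH:3]=[CH:1]CC1`, which bears C1, C2, C3 and C9, and partner B is `C[C:8]#[C:5]C(=O)OC`, which bears C5 and C8.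

Now read the drawing with care. C9 carries the methoxy group and lies in a six-membered ring, C8 carries the methyl group, and C5 carries the ester group. Two bonds form: C1-C5 and C9-C8. C2-C3 rises to a double bond, C8-C5 drops from a triple to a double bond, and C9-C2 and C3-C1 drop to single bonds.

What would you predict from that, seeing only the structures? The forecaster reasoned that the ester group would make C8, the carbon beta to it, the more electrophilic alkyne site. The forecaster judged the electronic matching imperfect in this pairing of C1 with C5. C1-C5 should still involve the most nucleophilic end of the diene, with the less electrophilic alkyne carbon as its partner. Two substituted carbons and poorer orbital matching should leave C9-C8 distinctly longer at the transition state, with C1-C5 the shorter of the pair.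

And the barrier? The forecaster argued that the weaker matching and a deactivating methyl group on the alkyne would lift it somewhat above that of a well-matched activated partner. What of the position of the transition state? The forecaster pictured both bonds well within bonding distance in a strongly exothermic step. It concluded that the transition state would be central.

Now turn to the calculation, and start with the geometry, where you can picture the atoms. At the optimised saddle point you find a C9-C8 distance of 2.40 Å at the transition state. The forecast of 2.35 Å for C9-C8 came out 0.05 Å too short, which counts as a hit. The bond at the other end of the diene shows a C1-C5 distance of 2.18 Å. The forecast of 2.15 Å for C1-C5 came out 0.03 Å too short, which counts as a hit. Compare the finished product, which has a C9-C8 distance of 1.54 Å at the product end of the path and a C1-C5 distance of 1.52 Å.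

How far have the bonds come at the saddle point? Here, by bond order is meant the Wiberg bond order in the IAO basis, by charge the IAO charge, at B3LYP-D3(BJ)/def2-SVP. The two new bonds stand at C9-C8 with a bond order of 0.24 at the transition state and C1-C5 with a bond order of 0.32. Inside the old diene, the calculation has C2-C3 with a bond order of 1.34, C9-C2 with a bond order of 1.44 and C3-C1 with a bond order of 1.49. Across the old triple bond you read C8-C5 with a bond order of 2.35. C9-C8 has made 25% of its change in bond order, and C1-C5 has made 33% of its change in bond order. The two forming bonds have made 29% of their change in bond order on average. The blind forecast that the transition state would be central does not hold: the saddle point is early.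

Before the energies, what do the frontier orbitals of the two partners look like? The gap from the HOMO of partner B to the LUMO of partner A at B3LYP-D3(BJ)/def2-SVP, 7.1 eV, is larger than the gap from the HOMO of partner A to the LUMO of partner B at B3LYP-D3(BJ)/def2-SVP, 4.2 eV.

Energies next. Unless something else is named, barriers are counted from the separated molecules and given in electronic energy, in the gas phase, at ωB97M-V/def2-TZVP//B3LYP-D3(BJ)/def2-SVP. What does it take to reach the saddle point? The 17.0 kcal/mol of electronic energy to distort partner A, the 16.4 kcal/mol of electronic energy to distort partner B and the electronic interaction energy of -18.4 kcal/mol between them add up to the barrier of 15.0 kcal/mol in electronic energy above the separated molecules at B3LYP-D3(BJ)/def2-SVP in the gas phase. The overall step comes to a reaction energy of -48.2 kcal/mol at ωB97M-V/def2-TZVP//B3LYP-D3(BJ)/def2-SVP in the gas phase, in electronic energy, between the separate, relaxed molecules of the two sides. And how high is the climb across the methods? With the saddle point and the minima on both sides kept as optimised at B3LYP-D3(BJ)/def2-SVP, the barrier in electronic energy above the separated molecules in the gas phase comes to 15.0 kcal/mol at B3LYP-D3(BJ)/def2-SVP, 26.1 kcal/mol at B3LYP/6-31G(d), 13.7 kcal/mol at PBE0-D3(BJ)/def2-SVP, 23.9 kcal/mol at ωB97X-D/def2-TZVP and 21.3 kcal/mol at ωB97M-V/def2-TZVP. The blind forecast of 24.0 kcal/mol for the barrier in electronic energy above the separated molecules at ωB97M-V/def2-TZVP//B3LYP-D3(BJ)/def2-SVP in the gas phase came out 2.7 kcal/mol too high.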